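Start with what the two drawings show. The first partner, `C/[N+:1]([CH2-:6])=[CH:2]\C#N`, has a positively charged nitrogen N1 that carries a methyl group and sits between two carbons. On one side is C6, a bare methylene end drawn with the negative charge. On the other side is C2, drawn with a double bond to N1 and bearing a hydrogen and a cyano group. The second partner, `CC(=O)O[CH:5]=[CH2:4]`, is a vinyl ester: C4 is the unsubstituted methylene end of the alkene, and C5 carries the acetoxy oxygen.

The product is `CC(=O)O[C@@H:5]1[CH2:6][N:1](C)[C@@H:2](C#N)[CH2:4]1`, a five-membered ring with one nitrogen in it. Reading the labels round the ring shows how the partners have been paired. C2-C4 forms, which joins the carbon with the cyano group to the plain alkene end. C6-C5 forms, which joins the methylene end of the first partner to the carbon with the acetoxy group. C4-C5 drops to a single bond, and so does N1-C2. In the ring the cyano group and the acetoxy group sit on carbons separated by C4, and the formal charges on N1 and C6 are gone. The path followed is the exo one.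

That leaves several things open. How high is the climb? Where on the path does the top lie? How far have the two new bonds come at the top, and does the ring close in a single go or with a stop on the way?

Two conventions are needed for what comes next: by bond order is meant the Wiberg bond order in the IAO basis, and energies are given in electronic energy at B3LYP-D3(BJ)/def2-SVP in the gas phase, unless something else is named, and a barrier is counted from the complex of the two partners.

Now walk the path from the reactant end. The thing to watch at each stop is the pair of gaps, C2 to C4 and C6 to C5, alongside the energy. In the calculation, at 25% of the stretch of the path in which the bonds change the electronic energy at B3LYP-D3(BJ)/def2-SVP in the gas phase is 4.1 kcal/mol above the complex of the two partners, with C2-C4 at 2.66 Å (bond order 0.11), C6-C5 at 2.61 Å (0.11).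

Where is the top from there? According to the computed path, the transition state lies at 45% of the stretch of the path in which the bonds change. As for its character, judged by how far the bond changes have come, the transition state is early. On the state of the two new bonds there, C6-C5 and C2-C4 are about equally far along at the transition state. Each bond also has a midpoint of its own: C2-C4 reaches half of its change at 60% of the stretch of the path in which the bonds change, and C6-C5 reaches half of its change at 57% of that stretch. On the question of a stop along the way, the path runs in one stage.

The height of the top comes out as a barrier of 6.4 kcal/mol in electronic energy above the complex of the two partners at B3LYP-D3(BJ)/def2-SVP in the gas phase. On the same geometries the second method yields a barrier of 7.6 kcal/mol in electronic energy above the complex of the two partners at ωB97M-V/def2-TZVP//B3LYP-D3(BJ)/def2-SVP in the gas phase.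

What remains is the product end of the path, where the same two carbon-carbon distances and the energy are again the things to look at: at 99% of the stretch of the path in which the bonds change the electronic energy at B3LYP-D3(BJ)/def2-SVP in the gas phase is 35.3 kcal/mol below the complex of the two partners, with C2-C4 at 1.76 Å (bond order 0.89), C6-C5 at 1.63 Å (0.93).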